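`CCC/[C:8](C)=[S+:4]/[O-:6].C[C:9]#[CH:5]>>CCC[C@:8]1(C)[S:4][O:6][C:9](C)=[CH:5]1`

`C/[C:8](C1OCCO1)=[S+:4]\[O-:6].C[C:9]#[CH:5]>>C[C@@:8]1(C2OCCO2)[S:4][O:6][C:9](C)=[CH:5]1`

The two reactions drawn here belong to one class: read from left to right, each is a 1,3-dipolar cycloaddition of a sulfine (a thiocarbonyl oxide) to an alkyne.

Same in both: the alkyne is propyne, with C5 as the terminal carbon carrying a hydrogen and C9 as the internal carbon carrying a methyl group. The sulfine core is shared too: C8 is double-bonded to S4, S4 carries O6, sulfur has the formal plus, oxygen the formal minus, and C8 has one methyl group. Two bonds form, C8-C5 and O6-C9. C8-S4 drops to a single bond, and the C5-C9 triple bond ends up as a double bond. No bond breaks as drawn.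

The one change is the second group on C8. In the propyl member it is an open three-carbon chain. In the 1,3-dioxolan-2-yl member it is a saturated five-membered ring with two oxygens, joined through the carbon between them. Either way it sits directly on C8, a reacting atom that gains a bond, and stays outside the new ring.

Each product is a neutral five-membered ring, running C8, S4, O6, C9, C5, with the double bond between C9 and C5. C8 is drawn as a stereocentre carrying methyl and the varied group.

At 1.0 kcal/mol or less a gap counts as too close to call; both members' barriers are counted from the separated molecules; the numbers compared are electronic energies at B3LYP-D3(BJ)/def2-SVP; the energies in both media rest on the geometries optimised in the gas phase.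

In the gas phase, the propyl member has a barrier of 14.8 kcal/mol and the 1,3-dioxolan-2-yl member one of 13.9 kcal/mol; at 0.9 kcal/mol apart the two are too close to call.

In a conductor-like polarizable continuum model of toluene the calculation gives 16.6 kcal/mol for the propyl member and 15.5 kcal/mol for the 1,3-dioxolan-2-yl member: the 1,3-dioxolan-2-yl member has the lower barrier, by 1.1 kcal/mol.

The change from the gas phase to the conductor-like model of toluene moves the propyl member's barrier by +1.8 kcal/mol and the 1,3-dioxolan-2-yl member's by +1.6 kcal/mol; taken as the 1,3-dioxolan-2-yl member's barrier less the propyl member's, the gap is -0.9 kcal/mol in the gas phase and -1.1 kcal/mol in the conductor-like model of toluene, a move of 0.2 kcal/mol.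

For the 562 pairs counted in this class, which 457 reactions make up, the same change of medium moves a barrier by 1.6 kcal/mol in the median and a pair's gap by 0.2 kcal/mol, sizes without sign; eight of ten gaps move by 0.5 kcal/mol or less; among the 276 pairs with a called gap in the gas phase the order is the same in the conductor-like model of toluene for 243, the other way round for none and too close to call for 33; this pair is one of those counted.

As for a further pair of this class, the estimate of the gap in the conductor-like model of toluene is the gap in the gas phase, to within 0.5 kcal/mol in eight cases of ten; a single barrier is another matter: its median move, 1.6 kcal/mol, is at least twice the gap's, 0.2 kcal/mol; the 0.5 kcal/mol comes from the spread of the gaps' moves and says nothing of the error of the continuum model.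

Here the gap moves by 0.2 kcal/mol, which is within the allowance of 0.5 kcal/mol; and an order that cannot be called in the gas phase is called in the conductor-like model of toluene: the lower barrier is the 1,3-dioxolan-2-yl member's.

How often such an estimate holds was counted on some computed cases of the class; for further cases it may hold less often.

Oxidised sulfur needs a larger basis than def2-SVP. The gas-phase barriers are better taken from ωB97M-V/def2-TZVP, which on the same geometries gives 24.1 kcal/mol for the propyl member and 24.0 kcal/mol for the 1,3-dioxolan-2-yl member.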